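Start with the bonds to be made and broken, and keep the drawing in front of you: `CCC[N-:8]/[N+:1](C)=[N:4]/C.Cl[C:3]#[CH:5]>>CCC[N:8]1[N:1](C)[N:4](C)[C:3](Cl)=[CH:5]1`. The step drawn here, read from left to right, is a 1,3-dipolar cycloaddition of an azimine to an alkyne. Which atoms carry the new bonds? N4 has to bond to C3, and N8 has to bond to C5: two bonds form, and no bond is marked to break outright.

What is the molecule on the left? It is `CCC[N-:8]/[N+:1](C)=[N:4]/C`, and its chain of three nitrogens runs N8, N1, N4. N8 is an end nitrogen: it carries a propyl group and a formal negative charge. N1 is the middle nitrogen: it carries a methyl group and a formal positive charge. N4 is the other end: it carries a methyl group of its own and is joined to N1 by a double bond. N8 is joined to N1 by a single bond.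

And the partner? It is chloroethyne, `[CH:5]#[C:3]Cl`, a two-carbon molecule with a triple bond between C3 and C5. C3 carries the chlorine, and C5 carries the hydrogen. Which end bonds to which? As drawn, the chlorine-bearing C3 pairs with the methyl-bearing N4, and the hydrogen-bearing C5 pairs with the propyl-bearing N8.

What happens to the bonds already there? N4-N1 drops to a single bond. C3-C5 drops to a double bond. N8-N1 is drawn as a single line on both sides of the arrow.

The product, `CCCN1C=C(Cl)N(C)N1C`, holds a new five-membered ring of three nitrogens and two carbons, and as drawn it carries no formal charge.

Counted from the separated molecules; in this class two molecules meet at the saddle point; all at B3LYP-D3(BJ)/def2-SVP in the gas phase, the geometries and harmonic frequencies too. Vibrations keep half a quantum each even at absolute zero: the zero-point energy; its change on the way to the saddle point goes into the barrier. 12.4 kcal/mol in electronic energy, 13.4 kcal/mol with zero-point energy: a correction of +1.0 kcal/mol. 338 reactions of the class are counted: their median correction is +1.0 kcal/mol, and four of five run from +0.7 kcal/mol to +1.3 kcal/mol. Adding 1.0 kcal/mol to the electronic barrier of each of these reactions gave the one with zero-point energy to within 0.3 kcal/mol in at least four cases in five: the margin to keep. Here: 13.4 kcal/mol by the sum, 13.4 kcal/mol by the calculation: 0.0 kcal/mol apart, inside the margin.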